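`FC(F)(F)c1cccc([C:6]([CH:3]=[C:8]=[O:1])=[O:9])c1.C[C:5]#[C:2]C`

Two methyl groups sit on the alkyne carbons C5 and C2. On the other partner, the ketene carbon C8 bears O1 and is joined to C3, which carries one hydrogen and the ketone carbon C6. C6 bears O9 and a benzene ring with a trifluoromethyl group in the meta position. The reaction as drawn is `FC(F)(F)c1cccc([C:6]([CH:3]=[C:8]=[O:1])=[O:9])c1.C[C:5]#[C:2]C>>C[c:5]1[o:9][c:6](-c2cccc(C(F)(F)F)c2)[cH:3][c:8](=[O:1])[c:2]1C`.

As drawn, from left to right, this step is a [4+2] cycloaddition of an alpha-oxoketene with an alkyne to a 4H-pyran-4-one.

Which bonds must form? Two bonds form, O9-C5 and C8-C2. The ring of the product has six atoms, one of them oxygen.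

How high should the barrier be? The forecaster reasoned that C8 was very electron-poor and that the aryl ring would make the chain from O9 to C8 a good acceptor. It reasoned that the alkyne with its two methyl groups would be a modest donor. The forecaster argued that an alkyne would be a poorer partner than an alkene because its second pi bond could not help and because losing linearity would cost distortion energy.

What should the step release? The forecaster reasoned that two pi bonds, one of them a high-energy ketene pi bond, would be traded for two sigma bonds. It expected the new ring to be planar and conjugated.

So what is the barrier? Energies are given in electronic energy at ωB97M-V/def2-TZVP//B3LYP-D3(BJ)/def2-SVP in the gas phase, unless something else is named, and a barrier is counted from the separated molecules. The calculation arrives at a barrier of 20.4 kcal/mol in electronic energy above the separated molecules at ωB97M-V/def2-TZVP//B3LYP-D3(BJ)/def2-SVP in the gas phase. The blind forecast of 22.0 kcal/mol for the barrier in electronic energy above the separated molecules at ωB97M-V/def2-TZVP//B3LYP-D3(BJ)/def2-SVP in the gas phase came out 1.6 kcal/mol too high, which counts as a hit.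

Does that number change with the kind of energy? Next in line stands a barrier of 21.6 kcal/mol in electronic energy with zero-point energy above the separated molecules at ωB97M-V/def2-TZVP//B3LYP-D3(BJ)/def2-SVP in the gas phase. Enthalpy brings a barrier of 20.8 kcal/mol in enthalpy above the separated molecules at ωB97M-V/def2-TZVP//B3LYP-D3(BJ)/def2-SVP in the gas phase. Free energy comes next, and the harmonic treatment yields a barrier of 33.5 kcal/mol in free energy (harmonic, 1 atm) above the separated molecules at ωB97M-V/def2-TZVP//B3LYP-D3(BJ)/def2-SVP in the gas phase. The treatment of the low modes yields a barrier of 34.0 kcal/mol in free energy (low modes after Grimme, 1 atm) above the separated molecules at ωB97M-V/def2-TZVP//B3LYP-D3(BJ)/def2-SVP in the gas phase. The standard state of a free energy for dissolved molecules is the fixed reference concentration at which each species is counted, in place of a fixed gas pressure. That choice brings a barrier of 31.6 kcal/mol in free energy (harmonic, 1 M) above the separated molecules at ωB97M-V/def2-TZVP//B3LYP-D3(BJ)/def2-SVP in the gas phase. The low modes then bring a barrier of 32.1 kcal/mol in free energy (low modes after Grimme, 1 M) above the separated molecules at ωB97M-V/def2-TZVP//B3LYP-D3(BJ)/def2-SVP in the gas phase.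

What depends on the method, with the structures kept? Keeping the structures of the saddle point and of the minima on both sides as B3LYP-D3(BJ)/def2-SVP gave them, the barrier in electronic energy above the separated molecules in the gas phase is 13.0 kcal/mol at B3LYP-D3(BJ)/def2-SVP, 17.6 kcal/mol at M06-2X/6-31G(d), 21.4 kcal/mol at M06-2X/def2-TZVP, 21.0 kcal/mol at ωB97X-D/def2-TZVP and 20.4 kcal/mol at ωB97M-V/def2-TZVP. Each method can also be set against the one that made the geometries. In electronic energy in the gas phase, the change from B3LYP-D3(BJ)/def2-SVP to M06-2X/6-31G(d)//B3LYP-D3(BJ)/def2-SVP raises the barrier, counted from the separated molecules, by 4.6 kcal/mol. Next, in electronic energy in the gas phase, the change from B3LYP-D3(BJ)/def2-SVP to M06-2X/def2-TZVP//B3LYP-D3(BJ)/def2-SVP raises the barrier, counted from the separated molecules, by 8.4 kcal/mol. Likewise, in electronic energy in the gas phase, the change from B3LYP-D3(BJ)/def2-SVP to ωB97X-D/def2-TZVP//B3LYP-D3(BJ)/def2-SVP raises the barrier, counted from the separated molecules, by 8.0 kcal/mol.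

What does a continuum medium do? Going from the gas phase to a conductor-like polarizable continuum model of toluene at B3LYP-D3(BJ)/def2-SVP, in electronic energy, moves the barrier, counted from the separated molecules, by 0.9 kcal/mol, which counts as about the same. Then, going from the gas phase to the SMD (solvation model based on density) continuum model of toluene at B3LYP-D3(BJ)/def2-SVP, in electronic energy, raises the barrier, counted from the separated molecules, by 1.2 kcal/mol. For the other solvent, going from the gas phase to a conductor-like polarizable continuum model of acetonitrile at B3LYP-D3(BJ)/def2-SVP, in electronic energy, raises the barrier, counted from the separated molecules, by 1.6 kcal/mol. Finally, going from the gas phase to the SMD (solvation model based on density) continuum model of acetonitrile at B3LYP-D3(BJ)/def2-SVP, in electronic energy, raises the barrier, counted from the separated molecules, by 1.9 kcal/mol.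

Where does the step lead? The path has a reaction energy of -48.8 kcal/mol in electronic energy between the minima at the two ends of the path at ωB97M-V/def2-TZVP//B3LYP-D3(BJ)/def2-SVP in the gas phase. It also shows a reaction energy of -52.3 kcal/mol in electronic energy between the minima at the two ends of the path at B3LYP-D3(BJ)/def2-SVP in the gas phase. The step has a reaction energy of -55.1 kcal/mol in electronic energy between the separate, relaxed molecules of the two sides at ωB97M-V/def2-TZVP//B3LYP-D3(BJ)/def2-SVP in the gas phase. The blind forecast of -58.0 kcal/mol for the reaction energy in electronic energy between the separate, relaxed molecules of the two sides at ωB97M-V/def2-TZVP//B3LYP-D3(BJ)/def2-SVP in the gas phase came out 2.9 kcal/mol too low.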